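`C[C:4]#[C:7]C.c1cncc([S:1][OH:9])c1>>C/[CH:4]=[C:7](\C)[S@@:1](c1cccnc1)=[O:9]`

`C[C:4]#[C:7]C.Fc1c(F)c(F)c([S:1][OH:9])c(F)c1F>>C/[CH:4]=[C:7](\C)[S@:1](c1c(F)c(F)c(F)c(F)c1F)=[O:9]`

Each of the two reactions drawn here, read from left to right, is a syn addition of a sulfenic acid to an alkyne over five centres, giving the vinyl sulfoxide.

The single change between the two structures is the aryl group on S1: the 3-pyridyl member carries a pyridine ring there, the pentafluorophenyl member a benzene ring with fluorine on all five remaining carbons. In the 3-pyridyl ring, one carbon separates the sulfur-bearing carbon from the ring nitrogen. Both members share the alkyne, a four-carbon chain whose triple bond joins C4 and C7, with one methyl group on each of these atoms. The other molecule in each member is a sulfenic acid: S1 is bonded to the aryl group and to O9, and O9 bears H9. In both reactions two bonds form, C4-H9 and C7-S1, and one breaks, O9-H9. The C4-C7 bond, triple in the alkyne, is drawn double in the product. S1 stays bonded to O9, and this link, single in the acid, is also drawn double in the product. The varied group is attached directly to S1, an atom that gains a bond, through one ring carbon, and its own bonds are the same on both sides of the reaction. Each product is a vinyl sulfoxide: C4 bears a methyl group and the former H9, C7 bears a methyl group and S1, and S1 bears the aryl group and O9. H9 and S1 stand on one side of the C4-C7 double bond, the two methyl groups on the other.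

Either member's barrier starts from the separated molecules; no lower barrier is named where the two lie within 1.0 kcal/mol; both media are asked on one set of geometries, optimised in the gas phase; every barrier below is an electronic energy at B3LYP-D3(BJ)/def2-SVP. In the gas phase the barrier is 10.7 kcal/mol for the 3-pyridyl member and 12.9 kcal/mol for the pentafluorophenyl member; the 3-pyridyl member's is the lower by 2.2 kcal/mol. The 3-pyridyl member's barrier stands at 12.2 kcal/mol and the pentafluorophenyl member's at 14.1 kcal/mol in a conductor-like polarizable continuum model of toluene, a gap of 1.9 kcal/mol with the 3-pyridyl member as the lower. Set against the gas phase, the conductor-like model of toluene moves the 3-pyridyl member's barrier by +1.5 kcal/mol and the pentafluorophenyl member's by +1.2 kcal/mol; the gap between the two, counted as the pentafluorophenyl member's barrier less the 3-pyridyl member's, changes from +2.2 kcal/mol to +1.9 kcal/mol, by 0.3 kcal/mol. For the 212 pairs counted in this class, which 169 reactions make up, the median size of a barrier's move is 1.7 kcal/mol, that of a gap's move 0.2 kcal/mol; 0.4 kcal/mol or less holds for eight of ten gaps; the order that is called in the gas phase, in 99 pairs, stands in the conductor-like model of toluene in 94, is turned round in none and is too close to call in 5; this pair is among those counted. Where a further pair of the class comes in, the gap in the conductor-like model of toluene is usually found within 0.4 kcal/mol of the gap in the gas phase; the barriers themselves move at least twice as far: 1.7 kcal/mol in the median against 0.2 kcal/mol; the 0.4 kcal/mol comes from the spread of the gaps' moves and holds nothing of the error of the continuum model. Worked on this pair: a move of 0.3 kcal/mol, within the 0.4 kcal/mol that eight of ten keep; the pair's order holds: the 3-pyridyl member has the lower barrier in the gas phase and in the conductor-like model of toluene.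

How often such an estimate holds was counted on some computed cases of the class; for further cases it may hold less often.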